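`C[Si](C)(C)[C@H:8]1[CH:7]=[CH:6][CH2:1]1`

A trimethylsilyl group sits on C8 of the reactant, and one hydrogen completes the substitution at that carbon. The reactant is a cyclobutene: four ring carbons and one double bond. The ring neighbours of C8 are C7, an alkene carbon bearing one hydrogen, and C1, a methylene carbon. C6 stands opposite C8 in the ring and also bears one hydrogen, and the double bond of the ring joins C7 and C6. The reaction as drawn is `C[Si](C)(C)[C@H:8]1[CH:7]=[CH:6][CH2:1]1>>C[Si](C)(C)/[CH:8]=[CH:7]\[CH:6]=[CH2:1]`.

Reading the two sides against each other, the ring is gone and the product is an open chain of four carbons, running C8, C7, C6, C1. One ring bond has to go, and the drawings identify it: C8-C1 breaks, the bond that joined the silyl-bearing carbon to the methylene carbon. Every bond in the product joins atoms that are already bonded in the reactant, so no new connection appears between the carbons. The double bonds are redrawn in the same step. C8-C7 rises to a double bond, C6-C1 rises to a double bond, and C7-C6 drops to a single bond. The one alkene of the reactant has thus become a conjugated diene, with C1 as its terminal methylene and C8 as an alkene carbon that still bears silicon. The bond from C8 to silicon and the three methyl groups on silicon are drawn alike on both sides. The drawings give the two ends of the step and say nothing of the path between them. The double bond between C8 and C7 is drawn cis, with the silyl group and C6 on the same side of it. Reactant and product contain the same atoms, so the step is an isomerisation, and neither structure bears a formal charge.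

No structure was relaxed in a solvent: each number there rests on single points at the gas-phase geometries and is set against the gas phase; energies are electronic, at B3LYP-D3(BJ)/def2-SVP, the barrier counted from the minimum at the reactant end of the path; 0.5 kcal/mol or less counts as about the same. The calculation assigns the ring opening a barrier of 31.5 kcal/mol in the gas phase. In acetonitrile the conductor-like model raises the barrier by 0.1 kcal/mol and SMD raises it by 0.5 kcal/mol: both count as about the same as in the gas phase. In toluene the conductor-like model raises the barrier by 0.1 kcal/mol and SMD raises it by 0.6 kcal/mol: the first counts as about the same as in the gas phase. In the conductor-like model the barrier comes out about the same in acetonitrile and in toluene: 0.0 kcal/mol apart. Charges are IAO charges. The labelled atoms are the four ring carbons C8, C7, C6 and C1 as drawn: C8-C1 breaks, C8-C7 and C6-C1 each rise to a double bond, and C7-C6 drops to a single bond. Signs aside, the labelled atoms bear about as much charge at the transition state as at the reactant end of the path. In every 100 steps computed alike whose labelled atoms bear about as much charge, signs aside, at the transition state, acetonitrile in the conductor-like model lowers the barrier in 48, raises it in 17 and leaves it about the same in 35: this step belongs to the 35 with about the same barrier; in SMD acetonitrile leaves this step's barrier about the same.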